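In `CN(C)C(=O)[C:7]1=[CH:13][CH2:4][CH2:9][CH:10]=[CH:12]1.[CH2:5]=[CH2:3]>>CN(C)C(=O)[c:7]1[cH:13][cH:4][cH:9][cH:10][cH:12]1.[CH3:5][CH3:3]`, the bonds H4-C5 and H9-C3 have to be made, and the bonds H4-C4 and C9-H9 have to be broken.

As drawn, from left to right, this step is a transfer of two hydrogens from a dihydroarene to an alkene, drawn as one step.

What are the two molecules? The dihydroarene is a six-membered carbon ring carrying a dimethylamide group. The alkene is ethene, with C5 and C3 joined by a double bond.

How is the ring built? Going round it, the atoms run C7, C13, C4, C9, C10, C12 and back to C7. C7-C13 and C10-C12 are drawn as double bonds, with the single bond C12-C7 between them. C4 and C9 are neighbouring saturated ring carbons, joined by a single bond.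

What sits at the reacting atoms? C7 bears the dimethylamide group through its carbonyl carbon. C13, C10 and C12 bear one hydrogen each. C4 carries H4 and one further hydrogen, and C9 carries H9 and one further hydrogen. C5 and C3 each bear two hydrogens and no other group.

Where do the two hydrogens end up? H4 passes from C4 to C5, and H9 passes from C9 to C3. Each of the two saturated ring carbons is thus paired with one carbon of the alkene.

What happens to the carbon skeleton? C5-C3 drops to a single bond. In the ring, C4-C9, C4-C13, C9-C10 and C12-C7 gain double-bond character, while C7-C13 and C10-C12 give up part of theirs.

What stands on the right? A benzene ring carries the dimethylamide group at C7 and one hydrogen on each of its other five carbons. Beside it stands ethane, with H4 new on C5 and H9 new on C3.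

Both barriers count from the separated molecules, at B3LYP-D3(BJ)/def2-SVP in the gas phase, with geometries and harmonic frequencies of that level; in this class two molecules meet at the saddle point. The energy that vibrations keep at absolute zero, the zero-point energy, differs between starting point and saddle point: that difference is added. This reaction's barrier: 22.7 kcal/mol in electronic energy, 20.4 kcal/mol with zero-point energy; the correction is -2.3 kcal/mol. 33 reactions of the class are counted: their median correction is -3.2 kcal/mol, and four of five run from -3.5 kcal/mol to -2.4 kcal/mol. Taking 3.2 kcal/mol off the electronic barrier of each of these reactions gave the one with zero-point energy to within 0.8 kcal/mol in at least four cases in five: the margin to keep. 22.7 kcal/mol less 3.2 kcal/mol leaves 19.5 kcal/mol; computed: 20.4 kcal/mol; the gap, 0.9 kcal/mol, lies outside the margin. B3LYP-D3(BJ)/def2-SVP puts this step's electronic barrier too low: on the same geometries ωB97M-V/def2-TZVP gives 33.9 kcal/mol.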